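`C[N:8]([C:2](C(F)(F)F)=[O:6])[Si:5](C)(C)C>>C/[N:8]=[C:2](\C(F)(F)F)[O:6][Si:5](C)(C)C`

`C[N:8]([C:2](c1cccnc1)=[O:6])[Si:5](C)(C)C>>C/[N:8]=[C:2](\c1cccnc1)[O:6][Si:5](C)(C)C`

Read from left to right, both reactions drawn here are of one class: each is a 1,3-shift of a silyl group from nitrogen to oxygen.

The single change between the two structures is the group on C2: the trifluoromethyl member carries a trifluoromethyl group there, and the 3-pyridyl member carries a six-membered pyridine ring, bonded to C2 through a ring carbon. Everything else in the drawings is shared. Each reactant is a tertiary amide. C2 is the carbonyl carbon, double-bonded to O6 and single-bonded to N8, and N8 carries a methyl group and a trimethylsilyl group whose silicon is Si5. In both reactions Si5-O6 forms and Si5-N8 breaks. C2-O6 drops to a single bond, and N8-C2 rises to a double bond. The varied group therefore stands directly on C2, the atom between N8 and O6, and it is not on either atom that exchanges the silicon. Its own bond to C2 is drawn alike on both sides of each reaction. Each product is a silyl imidate: C2 is double-bonded to N8, which keeps its methyl group, and single-bonded to O6, which now carries the trimethylsilyl group.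

The geometries come from B3LYP-D3(BJ)/def2-SVP for both levels; which barrier is the lower is said only for gaps over 1.0 kcal/mol; the barriers are told in electronic energy, in the gas phase; a barrier means, for both members, the height above the reactant at its lowest located minimum.

At B3LYP-D3(BJ)/def2-SVP one finds a barrier of 20.8 kcal/mol for the trifluoromethyl member and of 16.8 kcal/mol for the 3-pyridyl member; the gap is 4.0 kcal/mol, and the lower barrier is the 3-pyridyl member's.

The trifluoromethyl member comes to a barrier of 18.9 kcal/mol at ωB97M-V/def2-TZVP, the 3-pyridyl member to one of 15.0 kcal/mol, a gap of 3.9 kcal/mol with the 3-pyridyl member as the lower.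

The change from B3LYP-D3(BJ)/def2-SVP to ωB97M-V/def2-TZVP moves the trifluoromethyl member's barrier by -1.9 kcal/mol and the 3-pyridyl member's by -1.8 kcal/mol; the gap, the 3-pyridyl member's barrier less the trifluoromethyl member's, goes from -4.0 kcal/mol to -3.9 kcal/mol: a move of 0.1 kcal/mol.

With 244 pairs of 171 reactions of this class counted, the median size of a barrier's move is 2.1 kcal/mol, that of a gap's move 0.4 kcal/mol; 0.8 kcal/mol or less holds for eight of ten gaps; the order that is called at B3LYP-D3(BJ)/def2-SVP, in 162 pairs, stands at ωB97M-V/def2-TZVP in 134, is turned round in none and is too close to call in 28; this pair is among those counted.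

Should a further pair of this class come up, take the gap at B3LYP-D3(BJ)/def2-SVP as the estimate of the gap at ωB97M-V/def2-TZVP, usually to within 0.8 kcal/mol; a barrier by itself moves by 2.1 kcal/mol in the median, at least twice as far as a gap (0.4 kcal/mol); the 0.8 kcal/mol comes from the spread of the gaps' moves and holds nothing of the error of either level.

Worked on this pair: a move of 0.1 kcal/mol, within the 0.8 kcal/mol that eight of ten keep; the 3-pyridyl member has the lower barrier at B3LYP-D3(BJ)/def2-SVP and at ωB97M-V/def2-TZVP alike: the order holds.

How often such an estimate holds was counted on some computed cases of the class; for further cases it may hold less often.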